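Start with what the drawing shows. In `N#Cc1ccc([C@@H:3]([O:9][CH:2]=[CH2:1])[CH:6]=[CH2:8])cc1` the carbon C3 carries three things: a benzene ring with a cyano group at the opposite position, a vinyl group made of C6 and C8, and the oxygen O9. That oxygen in turn holds a second vinyl group, C2 and C1. The two free methylene ends, C1 and C8, are the atoms that have to meet. In the product `N#Cc1ccc(/[CH:3]=[CH:6]/[CH2:8][CH2:1][CH:2]=[O:9])cc1` they are joined.

Reading the two drawings side by side, C1-C8 forms and O9-C3 breaks. C2-O9 rises to a double bond, which gives the aldehyde, and C3-C6 rises to a double bond next to the aryl ring. C1-C2 drops to a single bond, and C6-C8 drops to a single bond. At the transition state the reacting atoms form a ring of six atoms, in a chair shape.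

How high is the climb to that chair, and what does the height depend on when one and the same saddle point is quoted in different ways? A convention comes before any value: what follows is electronic energy at ωB97M-V/def2-TZVP on geometries from B3LYP-D3(BJ)/def2-SVP in the gas phase wherever nothing else is named, with each barrier counted from the reactant at its lowest located minimum.

For the bare climb the calculation gives a barrier of 30.5 kcal/mol in electronic energy above the reactant at its lowest located minimum at ωB97M-V/def2-TZVP//B3LYP-D3(BJ)/def2-SVP in the gas phase. What does the vibrational ground level do to it? With that correction the result is a barrier of 29.0 kcal/mol in electronic energy with zero-point energy above the reactant at its lowest located minimum at ωB97M-V/def2-TZVP//B3LYP-D3(BJ)/def2-SVP in the gas phase.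

The enthalpy of activation is the heat content of the transition state minus that of the starting material, thermal energy at the chosen temperature included. Here going from electronic energy to enthalpy at B3LYP-D3(BJ)/def2-SVP in the gas phase lowers the barrier, counted from the reactant at its lowest located minimum, by 1.7 kcal/mol, and the computed value is a barrier of 28.7 kcal/mol in enthalpy above the reactant at its lowest located minimum at ωB97M-V/def2-TZVP//B3LYP-D3(BJ)/def2-SVP in the gas phase.

Next comes the free energy, the quantity a chemist thinks of when asking about rates. The optimised structures and their frequencies lead to a barrier of 29.6 kcal/mol in free energy (harmonic, 1 atm) above the reactant at its lowest located minimum at ωB97M-V/def2-TZVP//B3LYP-D3(BJ)/def2-SVP in the gas phase. How are the softest vibrations handled? With the alternative treatment the climb comes out as a barrier of 29.5 kcal/mol in free energy (low modes after Grimme, 1 atm) above the reactant at its lowest located minimum at ωB97M-V/def2-TZVP//B3LYP-D3(BJ)/def2-SVP in the gas phase. Does the standard state matter for a single molecule rearranging? The other standard state yields a barrier of 29.5 kcal/mol in free energy (low modes after Grimme, 1 M) above the reactant at its lowest located minimum at ωB97M-V/def2-TZVP//B3LYP-D3(BJ)/def2-SVP in the gas phase.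

There remains the question of where the count begins. The path that leads back from the saddle point ends in a minimum of its own, and from that starting point one finds a barrier of 29.0 kcal/mol in electronic energy above the minimum at the reactant end of the path at ωB97M-V/def2-TZVP//B3LYP-D3(BJ)/def2-SVP in the gas phase.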